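Bonds first, then, for this cobalt hydride carrying a side-on alkene: `[CoH:5]<-1(<-[C-]#[O+])(<-[P:2](c2ccccc2)(c2ccccc2)c2ccccc2)(<-[CH:3](c2ccc(-c3cc(/C=C(\C)C(N)=O)sc3)cc2)=[CH2:1]1)<-[C-]#[O+]>>[Co:5](<-[C-]#[O+])(<-[C-]#[O+])(<-[P:2](c1ccccc1)(c1ccccc1)c1ccccc1)[CH2:1][CH2:3]c1ccc(cc1)-c1csc(c1)/C=C(\C)C(=O)N`. C3-H5 forms, and Co5-H5 and Co5-C3 pass into an agostic contact. The step is an insertion of an alkene into a cobalt-hydrogen bond that gives the linear alkyl. Now to read the metal. The ligands of Co5 at the start include triphenylphosphine and two carbon monoxide ligands. Besides those, Co5 holds H5 as a hydride and grips the alkene C3-C1 side-on. C1 is the bare methylene end of that alkene. C3 is the end carrying the aryl group, a benzene ring joined to a thiophene ring, and the thiophene in turn bears an unsaturated primary amide side chain. In the end drawing, C1 sits on Co5 as an alkyl carbon, while C3 carries the former H5 and stays joined to C1 and the aryl group. The atoms to watch are H5, C3, C1 and the metal, while the phosphine, the carbonyls and the amide side chain ride along.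

Both geometries and energies were produced by the neural network potential OrbMol v2; OrbMol v2 imitates ωB97M-V/def2-TZVPD, and a small network taught at that level on like steps corrected geometries and energies alike. All three points were treated with paired spins, as a singlet. At the start the alkene is already lined up with the bond from Co5 to H5. On Co5, P2 starts beside H5, and at the end it still stands beside H5.

The drawing leaves several questions open. How far has H5 travelled at the saddle point? Does the metal let go of C3 on the way, or tighten its hold first? Does C3-C1 still look like an alkene at the saddle point? How does the Co5-P2 distance respond? Does anything still tie Co5 to H5 and C3 after the step? And what does the climb cost?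

Take the moving hydrogen first. C3-H5 is 1.62 Å at the transition state and 1.18 Å after the step. Co5-H5 runs from 1.47 Å through 1.50 Å in the transition structure to 1.71 Å. Then the metal and C3. Before the step Co5-C3 is 2.26 Å, at the saddle point 2.14 Å, after the step 2.20 Å. Next comes the carbon skeleton. C3-C1 runs from 1.36 Å before the step to 1.41 Å at the transition state and to 1.49 Å after the step. At the saddle point Co5-C1 is 2.05 Å, after the step 1.95 Å. Over on the phosphine side, Co5-P2 is 2.19 Å before the step, 2.23 Å at the saddle and 2.24 Å after the step. Two angles pin down the saddle point: the angle C1-Co5-H5 is 87° at the saddle point, and the angle Co5-H5-C3 is 87° at the saddle point. At the end H5 and C3 are held by Co5 in an agostic contact that is not drawn.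

Now the energies. The measure is gas-phase electronic energy, from the starting minimum. The path climbs to a saddle point 4.0 kcal/mol above the start. The path began from one initial conformer. The end lies 2.2 kcal/mol below the start, and the end faces a return barrier of 6.2 kcal/mol. Electronic energies include no zero-point energy, while a hydrogen moves in this step. Forms with the ligands rearranged were not computed. No other reactive group of the molecule was tried. The earlier and later steps of the cycle were not computed. The calculation did not choose which carbon ends on cobalt; the drawing set it.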